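What happens when ketene meets this amino-substituted alkene, and how far does the barrier depend on the calculation behind it?

Start with the groups at the reacting atoms in `C=[C:8]=[O:9].C/[CH:2]=[CH:5]\N>>C=[C:8]1[O:9][C@@H:5](N)[C@H:2]1C`: C2 carries a methyl group, C5 carries an amino group, and C8 is the central carbon of ketene, flanked by a methylene end and by O9. The steps of one class all share one pattern of changing bonds between the same elements; in this step a carbon-carbon bond forms, a carbon-oxygen bond forms, a carbon-carbon double bond becomes a single bond and a carbon-oxygen double bond becomes a single bond; the members are steps that start from two molecules, taken from a public data set and computed anew. For the class it counts which bonds change and which of them share an atom, nothing else in the molecules; no member has more than 10 non-hydrogen atoms.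

Ketene is a chain of three heavy atoms held by two double bonds that share C8. The alkene has its one double bond between C2 and C5, each of these carbons bears one hydrogen, and the methyl and amino groups are drawn cis across that bond. The nitrogen bears two hydrogens. Two bonds form between the molecules. The C2-C8 bond forms between the alkene carbon with the methyl group and the central carbon of ketene. The C5-O9 bond forms between the alkene carbon with the amino group and the ketene oxygen. C5-C2 drops to a single bond, and C8-O9 drops to a single bond. The product holds a new four-membered ring of C2, C8, O9 and C5, an oxetane. In it C8 bears the methylene group as a double bond outside the ring, C5 bears O9, the amino group and a hydrogen, and C2 bears C8, the methyl group and a hydrogen, with C2 and C5 drawn as stereocentres.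

The geometries come from B3LYP-D3(BJ)/def2-SVP; the barriers, electronic energies in the gas phase, count from the separated molecules. This step's barrier is 17.9 kcal/mol at B3LYP-D3(BJ)/def2-SVP and 18.0 kcal/mol at ωB97M-V/def2-TZVP: it moves by +0.1 kcal/mol. Among the 193 steps of its class computed alike the median move is +1.0 kcal/mol; between -0.5 kcal/mol and +3.1 kcal/mol lie eight of ten: this step lies inside that span. Here the allowance outweighs the class's median move, +1.0 kcal/mol; for a next step of this class computed alike, add the class's median to its barrier at B3LYP-D3(BJ)/def2-SVP and allow 2.1 kcal/mol either way for the barrier at ωB97M-V/def2-TZVP: it held in eight of ten or more of these steps. Left as it stands, this step's 17.9 kcal/mol at B3LYP-D3(BJ)/def2-SVP lies 0.1 kcal/mol from its barrier at ωB97M-V/def2-TZVP; the sum with the median, 18.9 kcal/mol, is 0.9 kcal/mol off, within the allowance; here the barrier at B3LYP-D3(BJ)/def2-SVP taken as it is lies nearer than the sum. This step is one of the 193 steps counted.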